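Student: Given `C[C:1](C)([O:3]N)[C:7](C)(N)[CH3:4]>>C[C:1](C)([CH3:4])[C@:7](C)(N)[O:3]N`, what has to change in this molecule, and how far does its barrier depend on the level of calculation?

Tutor: C1-C4 and C7-O3 are the bonds to make, C7-C4 and C1-O3 the bonds to break. The steps of one class all share one pattern of changing bonds between the same elements; in this step a carbon-carbon bond forms, a carbon-oxygen bond forms, a carbon-carbon bond breaks and a carbon-oxygen bond breaks; the members are steps that start from one molecule, taken from two public data sets and computed anew. The class takes in which changing bonds share an atom and leaves out all else in a structure; in size the members go up to 10 non-hydrogen atoms. The reactant is an open chain in which two neighbouring carbons, C1 and C7, each carry three further groups. C1 carries two methyl groups and the oxygen O3, and that oxygen carries an amino group. C7 carries an amino group and two methyl groups, one of them the methyl carbon C4. The molecule has no ring as drawn. At the saddle point the reacting atoms C1, O3, C7 and C4 form a ring of four atoms. The product has C4 on C1, which now bears three methyl groups, and O3 on C7, which now bears a methyl group, an amino group and the oxygen with its own amino group. C7 has four different substituents in the product and is drawn with a defined configuration. Gas phase, electronic energies, barriers from the minimum at the reactant end of the path; the geometries come from B3LYP-D3(BJ)/def2-SVP. This step's barrier is 85.9 kcal/mol at M06-2X/def2-TZVP and 84.8 kcal/mol at ωB97M-V/def2-TZVP: it moves by -1.1 kcal/mol. The 95 steps of its class computed alike show -1.0 kcal/mol in the median for that change, eight of ten between -2.8 kcal/mol and -0.1 kcal/mol: this step lies inside that span. The class moves by -1.0 kcal/mol in the median, by less than its allowance; on a single step the median may help or not; what carries over to a next step computed alike is the barrier at M06-2X/def2-TZVP plus the class's median, with an allowance of 1.8 kcal/mol, as an estimate of the barrier at ωB97M-V/def2-TZVP: in the class itself that held for eight of ten or more of the steps. If nothing is added, this step's barrier at M06-2X/def2-TZVP is 1.1 kcal/mol off the one at ωB97M-V/def2-TZVP; with the median added the sum reads 84.9 kcal/mol and misses by 0.1 kcal/mol: within the allowance. This step is one of the 95 steps counted.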